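`COc1ccc([C:3]#[CH:6])cc1.C[S:7][OH:9]`

Bonds to track: C6-H9, C3-S7 and O9-H9, with their heavy atoms labelled in `COc1ccc([C:3]#[CH:6])cc1.C[S:7][OH:9]>>COc1ccc([C:3](=[CH2:6])[S@@:7](C)=[O:9])cc1`. The step drawn here, read from left to right, is a syn addition of a sulfenic acid to an alkyne over five centres, giving the vinyl sulfoxide.

Left side, two molecules. The alkyne is a benzene ring with a methoxy group on one carbon and, para to it, an ethynyl group. C3 is the alkyne carbon bonded to the ring and carries no hydrogen; C6 is the terminal alkyne carbon, with one hydrogen of its own. In the sulfenic acid, S7 carries a methyl group and a single bond to O9, and O9 carries H9.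

Right side, one molecule, the vinyl sulfoxide. C6-H9 forms and C3-S7 forms, while O9-H9 breaks, so H9 passes from O9 to C6. C6-C3 drops to a double bond. C3 now has the aryl ring, S7 and C6 as its partners. C6 is a methylene end, with the former H9 and its original hydrogen. S7 has three partners: C3, the methyl group and O9, with the link to O9 drawn double. O9 has no hydrogen on this side. S7 is drawn as a stereocentre with one specified configuration.

A reaction energy is the difference between the separate, relaxed molecules of the two sides; one set of geometries, optimised at B3LYP-D3(BJ)/def2-SVP, serves both levels; all energies are electronic energies in the gas phase. This step's reaction energy is -28.3 kcal/mol at M06-2X/def2-TZVP and -31.3 kcal/mol at ωB97M-V/def2-TZVP; the shift is -3.0 kcal/mol. Over 289 counted steps of this class, the median shift is -2.9 kcal/mol and eight of ten fall between -3.4 kcal/mol and -2.6 kcal/mol; this step is among those counted and lies inside that span. Given a further step of the class, its reaction energy at M06-2X/def2-TZVP less 2.9 kcal/mol stands for the one at ωB97M-V/def2-TZVP, allowing 0.5 kcal/mol, as far as that span reaches from the median; it is the shift's spread that the margin measures: how near either level comes to the true value is another matter. Applied to this step, the rule turns -28.3 kcal/mol into -31.2 kcal/mol (less 2.9 kcal/mol); the calculation at ωB97M-V/def2-TZVP has -31.3 kcal/mol; the difference, 0.1 kcal/mol, is inside the margin.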